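`CN(C)[C@H]1CS[C@@H]([C:5](C)=[O:2])SC1.[RuH2:4]<-1<-2(<-[P](CC[NH:1]2CC[P]1(C)C)(C)C)<-[C-]#[O+]`

Start with what stays the same on both sides of the step, and you find a good deal. The dithiane ring, with its dimethylamino group, passes through untouched. Ru4 and N1 stay bonded, H1 stays on N1, and the metal keeps a hydride that carries no label. Now look at the whole step: `CN(C)[C@H]1CS[C@@H]([C:5](C)=[O:2])SC1.[RuH2:4]<-1<-2(<-[P](CC[NH:1]2CC[P]1(C)C)(C)C)<-[C-]#[O+]>>CN(C)[C@H]1CS[C@@H]([C@H:5](C)[O-:2])SC1.[RuH+:4]<-1<-2(<-[P](C)(CC[NH:1]2CC[P]1(C)C)C)<-[C-]#[O+]`

The step is the shift of a hydride from a pincer complex of ruthenium to a carbonyl group, as far as the ion pair. What sits on the metal? At the start Ru4 holds carbon monoxide and an amine pincer with two dimethylphosphino arms. Ru4 also carries H4 and that unnamed hydride. The source of coordinates and energies is the neural network potential OrbMol v2.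

Which atoms take part? The ring carries an acetyl group, whose carbon is C5 and whose oxygen is O2. As the drawing has it, C5-H4 forms, and Ru4-H4 breaks. C5 keeps its methyl group and its bond to the ring, while O2 stays on C5 and now carries a negative charge. On the other side of the drawing, Ru4 carries a positive charge.

Now for the questions the drawing leaves open. What do the marks between ligands and metal stand for? An arrow in the drawing is a bond whose two electrons come from the ligand. Do the partners stand apart when the step begins? The two drawn molecules lie together as a single complex at the start. Does H4 let go of Ru4 entirely? The drawing leaves it out, but at the end H4 is still held by Ru4 as well. And where does the charged O2 go? The step ends at an ion pair, in which O2 is held by H1 on N1.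

What can you say about the shape in the starting form and in the final form? No bond lengths are given for the start and the end, as too few were checked. Which distances describe H4 in flight? C5-H4 is 1.60 Å at the top of the barrier, and Ru4-H4 is 1.79 Å at the top of the barrier. What has become of the acetyl group? O2-C5 is 1.25 Å at the top of the barrier. What is H1 doing? O2···H1 measures 1.76 Å at the top of the barrier, and N1-H1 measures 1.04 Å at the top of the barrier. How do the moving atoms line up? At the top of the barrier the angle Ru4-H4-C5 comes to 148°, and at the top of the barrier the angle N1-H1-O2 comes to 162°. And the pincer nitrogen? Ru4-N1 is 2.18 Å at the top of the barrier.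

What does all this cost? OrbMol v2 aims to copy ωB97M-V/def2-TZVPD; a small network taught at this level on similar steps corrected its electronic energies. Zero-point energy is missing from the electronic energies, and a hydrogen moves in this step. The zero is the starting minimum, with gas-phase electronic energy. You face a climb of 9.8 kcal/mol to the saddle point. Just one starting arrangement and conformer of the partners was followed. The second minimum sits 6.5 kcal/mol above the first, and you then pay 3.3 kcal/mol for the reverse step. The other steps of the cycle were left out.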